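`CC(C)[N:4]=[N+:5]=[N-:8].C[C:1]1=[CH:3]C1>>CC(C)[N:4]1[N:5]=[N:8][C@@:1]2(C)C[C@@H:3]12`

`C=CC[N:4]=[N+:5]=[N-:8].C[C:1]1=[CH:3]C1>>C=CC[N:4]1[N:5]=[N:8][C@:1]2(C)C[C@H:3]12`

The two reactions shown share their class: either one, taken from left to right as drawn, is a 1,3-dipolar cycloaddition of an azide to an alkene.

The one change between the two: the group on N4 is isopropyl in the isopropyl member and allyl in the allyl member. Left-hand side, both members: an organic azide, with N4 carrying that group and N5 and N8 continuing the chain, N5 drawn with a plus charge and N8 with a minus charge. Its partner is the same in both: methylcyclopropene, a three-membered carbon ring with its double bond between C1 and C3. C1 carries the methyl group, C3 a hydrogen, and the third ring atom is a methylene. Right-hand side, both members: one neutral bicyclic molecule. N4, N5, N8, C1 and C3 make a five-membered ring, fused to the three-membered ring along C3-C1. New on the right are two bonds, N4-C3 and N8-C1. No bond is gone outright, but N4-N5 drops to a single bond, and so does C3-C1. The changed group sits directly on N4, an atom whose bonds change: on the left on the end nitrogen of the azide, on the right on a ring nitrogen also bonded to C3. Isopropyl is attached through its central carbon, allyl through its methylene end, with its own double bond beyond that methylene.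

Both reaction energies are defined alike: the difference between the separate, relaxed molecules of the two sides, with the left-hand side subtracted; two reaction energies within 1.0 kcal/mol of each other are too close to call; otherwise the more negative one is named as the lower; gas phase and electronic energy are common to the four reaction energies; at neither level is a structure relaxed again: reactants and products stand as optimised at B3LYP-D3(BJ)/def2-SVP.

Taken at B3LYP-D3(BJ)/def2-SVP, the reaction energy is -51.7 kcal/mol in the isopropyl member's case and -53.1 kcal/mol in the allyl member's, so that the allyl member lies 1.4 kcal/mol lower.

For the reaction energy at B3LYP-D3(BJ)/def2-TZVP the calculation returns -44.9 kcal/mol for the isopropyl member and -46.2 kcal/mol for the allyl member; the two differ by 1.3 kcal/mol, with the allyl member the lower.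

Subtracting the isopropyl member's reaction energy from the allyl member's gives the energy of a formal exchange: the allyl member's reaction forwards, the isopropyl member's backwards.

From B3LYP-D3(BJ)/def2-SVP to B3LYP-D3(BJ)/def2-TZVP, +6.8 kcal/mol is the shift of the isopropyl member's reaction energy and +6.9 kcal/mol that of the allyl member's; that takes the difference from -1.4 kcal/mol to -1.3 kcal/mol: a change of 0.1 kcal/mol.

Within the class (490 counted pairs from 505 reactions), the median shift of a reaction energy is 6.8 kcal/mol in size, the median change of a difference 0.4 kcal/mol; eight in ten differences change by 0.9 kcal/mol or less; a lower member is named at B3LYP-D3(BJ)/def2-SVP in 350 pairs; at B3LYP-D3(BJ)/def2-TZVP that member stays lower in 299, gives way in 1, and the call is too close in 50; this pair is part of that count.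

Given a further pair from this class, carry the difference at B3LYP-D3(BJ)/def2-SVP over unchanged; eight times out of ten the difference at B3LYP-D3(BJ)/def2-TZVP lies within 0.9 kcal/mol of that; the lower member stays the lower in 299 of 350 pairs that can be ranked; for a single reaction energy the median shift is 6.8 kcal/mol, two times the difference's 0.4 kcal/mol or more; the accuracy of either level is not what these counts test.

Carried over unchanged, this pair's difference would be off by 0.1 kcal/mol, within the 0.9 kcal/mol allowed; and the allyl member keeps the lower reaction energy from B3LYP-D3(BJ)/def2-SVP to B3LYP-D3(BJ)/def2-TZVP.

How often such an estimate holds was counted on some computed cases of the class; for further cases it may hold less often.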